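Structures first: the six-membered ring of `FC(F)(F)c1cccc([C:8]2=[CH:5][CH2:1][S:3][CH:7]=[CH:6]2)c1` holds one sulfur, S3, and carries one substituent, an aryl group on C8 with a trifluoromethyl group meta to the ring attachment. With labels, the step is drawn as `FC(F)(F)c1cccc([C:8]2=[CH:5][CH2:1][S:3][CH:7]=[CH:6]2)c1>>FC(F)(F)c1cccc(/[C:8]([CH:5]=[CH2:1])=[CH:6]/[CH:7]=[S:3])c1`. The step drawn here, read from left to right, is a six-electron ring opening of a 2H-thiopyran, in which the bond from sulfur to the saturated ring carbon breaks, to an open-chain thiocarbonyl compound with a cis middle double bond.

Going round the ring from the sulfur: S3 is bonded to C1 and C7. C1 is the saturated carbon, a methylene with two hydrogens, and its other neighbour is C5. C5 carries one hydrogen and is double-bonded to C8, the carbon with the aryl group. C8 is joined by a single bond to C6, and C6 is double-bonded to C7, each of these last two with one hydrogen. The aryl group therefore stands on an inner carbon of the diene unit C5, C8, C6, C7.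

S3-C1 breaks. S3-C7 rises to a double bond, C1-C5 rises to a double bond, and C8-C6 rises to a double bond. C5-C8 drops to a single bond, and C6-C7 drops to a single bond. In the open chain `[CH2:1]=[CH:5]/[C:8](=[CH:6]\[CH:7]=[S:3])c1cccc(C(F)(F)F)c1`, C1 is a terminal methylene end on C5, S3 is a terminal sulfur bonded to C7 alone, and C8 bears the aryl group, the vinyl carbon C5 and its new double bond to C6.

Barriers from the reactant at its lowest located minimum, in electronic energy, in the gas phase, on geometries optimised at B3LYP-D3(BJ)/def2-SVP. 23.1 kcal/mol at B3LYP-D3(BJ)/def2-SVP, 31.1 kcal/mol at ωB97M-V/def2-TZVP: this step's barrier moves by +8.0 kcal/mol between the two. Eight of ten of the 290 steps of its class computed alike show a move between +7.2 kcal/mol and +8.5 kcal/mol, with a median of +8.0 kcal/mol: this step lies inside that span. The class's median added to the barrier at B3LYP-D3(BJ)/def2-SVP estimates the barrier at ωB97M-V/def2-TZVP for a next step computed alike, 0.8 kcal/mol being the allowance: of the steps counted, eight of ten or more bear that out. With nothing added this step's barriers at B3LYP-D3(BJ)/def2-SVP and at ωB97M-V/def2-TZVP lie 8.0 kcal/mol apart; the sum with the median is 31.1 kcal/mol, 0.0 kcal/mol the distance left: within the allowance. This step belongs to the 290 steps counted.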